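Student: In `Clc1ccc(/[CH:1]=[S+:2]/[O-:3])cc1.c1csc([C:6]#[CH:4])c1>>Clc1ccc([C@@H:1]2[S:2][O:3][C:6](c3cccs3)=[CH:4]2)cc1`, which bonds change, and how high is the barrier to get there?

Tutor: Two bonds have to be made, C1-C4 and O3-C6, and none is drawn as broken. Take the left-hand molecule. C1 is a carbon carrying one hydrogen and a chlorophenyl group, with the chlorine opposite the point of attachment, and it is double-bonded to S2. S2 bears a formal plus charge and is joined to O3, which bears a formal minus charge. The three atoms make a chain, with C1 at one end, O3 at the other and S2 in the middle. The right-hand molecule is a terminal alkyne: C4 carries a hydrogen, C6 carries a thiophene ring through the carbon next to its sulfur, and a triple bond joins the two.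

Now join the ends. The new bond C1-C4 links the carbon end of the chain to the alkyne carbon with the hydrogen, and the new bond O3-C6 links the oxygen end to the alkyne carbon with the thiophene ring. Walk around the result: C1, S2, O3, C6, C4 and back to C1, a five-membered ring in the product, with three atoms from one molecule and two from the other. Two further bonds change as drawn: C1-S2 drops to a single bond, and C4-C6 drops from a triple to a double bond. The formal charges are gone from the product, where S2 and O3 are drawn neutral. C1 now has four different neighbours, namely its hydrogen, the chlorophenyl group, S2 and C4, and the product is drawn with one definite configuration there. The thiophene ring and the chlorophenyl group stay as drawn.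

At the transition state the reacting atoms form a ring of five atoms. How high is that pass? Each number in a solvent rests on single points at the gas-phase geometries, in electronic energy at B3LYP-D3(BJ)/def2-SVP, and is set against the gas phase; the barrier is counted from the complex of the two partners; up to 0.5 kcal/mol counts as about the same. For this step the calculation gives a barrier of 14.3 kcal/mol in the gas phase. For acetonitrile, the conductor-like model raises the barrier by 1.2 kcal/mol; SMD raises it by 0.4 kcal/mol: the second counts as about the same as in the gas phase. For toluene, the conductor-like model raises the barrier by 0.7 kcal/mol; SMD lowers it by 0.1 kcal/mol: the second counts as about the same as in the gas phase. In the conductor-like model the barrier comes out about the same in acetonitrile and in toluene: 0.5 kcal/mol apart. By charge is meant the IAO charge. The labelled atoms are C1, S2 and O3 of the left-hand molecule and C4 and C6 of the alkyne; at them C1-C4 and O3-C6 form, C1-S2 drops to a single bond, and C4-C6 drops from a triple to a double bond. Signs aside, the labelled atoms bear 0.27 e less charge at the transition state than at the reactant end of the path. In every 100 steps computed alike whose labelled atoms bear over 0.10 e less charge, signs aside, at the transition state, acetonitrile in the conductor-like model lowers the barrier in 31, raises it in 34 and leaves it about the same in 35: this step belongs to the 34 with the higher barrier; in SMD acetonitrile leaves this step's barrier about the same. On the same geometries the more reliable ωB97M-V/def2-TZVP gives this step a gas-phase barrier of 21.4 kcal/mol.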